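Let us start at the reactant end, with both molecules still drawn intact on the board. On one side we have acetic acid, `C[C:7](=O)[OH:9]`, whose carbonyl carbon C7 carries a methyl group, the carbonyl oxygen and the hydroxyl oxygen O9. On the other side we have propene, `C=[CH:6]C`, whose inner alkene carbon C6 carries a methyl group and the hydrogen H6. On the product side we draw `C=[C:6](C)[C:7](C)=O` and water, `[OH2:9]`.

Comparing the two sides tells us what has to happen. C7-C6 forms, which puts the acetyl group on the alkene carbon. O9-H6 forms, which turns the hydroxyl group into water. C6-H6 breaks, and C7-O9 breaks. Two bonds form and two break, and the atoms C6, C7, O9 and H6 are joined in a closed loop. At the transition state the reacting atoms form a ring of four atoms.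

That leaves us with questions that the drawing cannot settle. How high is the barrier for such an exchange? Where along the path does the transition state lie? Does the hydroxyl group leave C7 while it picks up H6, or are these separate events? And where do the four atoms stand near the end of the path?

We need two conventions for this walk. For the bonds, by bond order is meant the Wiberg bond order in the IAO basis. For the energies, energies are given in electronic energy at B3LYP-D3(BJ)/def2-SVP in the gas phase, unless something else is named, and a barrier is counted from the complex of the two partners.

Now we walk along the path. We stop on the way up and look at all four contacts around the ring, the two that are still bonds and the two that are only distances in the drawing. In the calculation, 24% into the stretch of the path in which the bonds change, the electronic energy at B3LYP-D3(BJ)/def2-SVP in the gas phase stands at 45.8 kcal/mol above the complex of the two partners; C7-C6 is 2.21 Å long (bond order 0.11), O9-H6 is 1.63 Å long (0.06), C6-H6 is 1.09 Å long (0.80), C7-O9 is 1.57 Å long (0.81).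

Next we look for the top. On the position of the saddle point, the transition state comes at 49% of the stretch of the path in which the bonds change. The structure there is worth writing out on the board beside the previous one, contact by contact: 49% into the stretch of the path in which the bonds change, the electronic energy at B3LYP-D3(BJ)/def2-SVP in the gas phase stands at 73.2 kcal/mol above the complex of the two partners; C7-C6 is 1.99 Å long (bond order 0.42), O9-H6 is 1.25 Å long (0.38), C6-H6 is 1.36 Å long (0.40), C7-O9 is 1.76 Å long (0.50). Judging the position by the bonds themselves, judged by how far the bond changes have come, the transition state is central.

So we have the height of the climb. The path's own summit corresponds to a barrier in electronic energy above the complex of the two partners at B3LYP-D3(BJ)/def2-SVP in the gas phase that comes to 73.2 kcal/mol. A second evaluation on the same geometries yields a barrier in electronic energy above the complex of the two partners at ωB97M-V/def2-TZVP//B3LYP-D3(BJ)/def2-SVP in the gas phase that comes to 76.9 kcal/mol.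

What about the oxygen, which sits in two of the four changing bonds? O9 has to let go of one neighbour and take on another. The computed path says that along the path C7-O9 and O9-H6 change together. As for its overall form, the path has a single stage.

Finally we go to the product end and ask what remains of the ring. We look at the new carbon-carbon contact, at the water molecule, and at the two contacts that the drawing shows as gone. Here 99% into the stretch of the path in which the bonds change, the electronic energy at B3LYP-D3(BJ)/def2-SVP in the gas phase stands at 23.7 kcal/mol above the complex of the two partners; C7-C6 is 1.59 Å long (bond order 0.94), O9-H6 is 0.96 Å long (0.86), C6-H6 is 2.26 Å long (0.01), C7-O9 is 2.14 Å long (0.12).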